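A: The forecaster could see the drawn structures and the list of bonds that change; it could see no number of the calculation. The reaction as drawn is `c1(ccccc1)O[C@]([NH2+:6][C@H]1C/C(CN(c2c(cc3c(n2)n(cc(c3=O)C(=O)O)C2CC2)F)C1)=N\OC)(C)[O-:1].[O:10]=[c:7]1[nH:2]cccc1>>n1c2c(c(c(C(=O)O)cn2C2CC2)=O)cc(F)c1N1C[C@@H]([NH:6][C@]([OH:1])(C)Oc2ccccc2)C/C(=N\OC)C1.c1cc[n:2][c:7](c1)[OH:10]`

B: What can anyone read off those structures?

A: In the substrate, N6 carries H6 and a formal positive charge. N6 is bonded to a carbon that also bears a methyl group, a phenoxy group and O1, and O1 carries a formal negative charge. The pyridone has H2 on its ring nitrogen N2, and O10 is bonded to C7, the ring carbon next to N2. In the products, O1 bears the former H2, O10 bears the former H6, and both formal charges are gone.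

B: Which bonds are at stake?

A: O1-H2 and H6-O10 form; N6-H6 and N2-H2 break. As drawn, the step is a proton relay through 2-pyridone which converts a zwitterionic tetrahedral adduct into the neutral one.

B: What did the forecaster make of that?

A: The forecaster reasoned that a charge pair on atoms bonded to the same carbon would be very poorly stabilised in the gas phase. It judged the alkoxide oxygen to be a far stronger base than the pyridone nitrogen anion. The forecaster argued that neutralising the charges would release a large amount of energy. It expected that release to outweigh the supposed cost of the hydroxypyridine tautomer, which it mistook for the less favoured one; in the gas phase the free hydroxypyridine is slightly more stable than the pyridone.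

B: And the height of the barrier?

A: The forecaster expected the barrier to be mostly the cost of compressing the heavy atoms and moving the protons.

B: What picture of the saddle point went with that?

A: The forecaster pictured a reactant held in a shallow minimum by strong contacts between the partners. It expected H2 to be pulled toward O1 in the reactant, with N2-H2 stretched. The forecaster reasoned that O1 would be the hungriest site for a proton. At the transition state H2 should sit almost centred, slightly nearer to O1 than to N2.

B: Now the calculation. What stands behind its numbers?

A: Behind geometries and energies stands a neural network potential named OrbMol v2. Gas-phase electronic energy is meant, measured from the starting minimum; at the reactant end the molecules form one complex.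

B: Which way does the energy go between the two sides?

A: This step carries a reaction energy of -7.4 kcal/mol, between the minima at either end, the products lying together as one complex.

B: What is the barrier?

A: The calculation yields a 3.9 kcal/mol barrier. The blind guess of 2.5 kcal/mol for the barrier lies 1.4 kcal/mol under the calculated value. Only one starting arrangement and conformer of the partners was followed.

B: Now the geometry. What of H6?

A: On the nitrogen side, H6 shows N6-H6 of length 1.06 Å at the start of the path and an N6-H6 distance of 1.09 Å in the transition state. Toward O10, the same proton shows an H6-O10 length of 1.51 Å in the transition state and an H6-O10 distance of 1.00 Å at the path's product end.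

B: And the bonding around it?

A: The Wiberg bond orders were taken from GFN2-xTB. Around H6 and the pyridone oxygen they come to an N6-H6 bond order of 0.71 in the transition structure, an H6-O10 bond order of 0.17 and an O10-C7 bond order of 1.39.

B: And H2?

A: Its two bonds carry an N2-H2 bond order of 0.44 and an O1-H2 bond order of 0.43. On N2, the calculation yields N2-H2 at 1.06 Å in the path's first minimum and an N2-H2 distance of 1.28 Å in the transition structure. The guess of 1.27 Å for N2-H2 is 0.01 Å shorter than the calculated value. N2-H2 in the transition structure, 1.28 Å, is longer than N6-H6, 1.09 Å.

B: And on O1?

A: The oxygen side shows O1-H2 measuring 0.99 Å at the product end and an O1-H2 distance of 1.21 Å at the saddle point. The forecast of 1.22 Å for O1-H2 is 0.01 Å longer than the calculated value. The potential aims to copy ωB97M-V with def2-TZVPD. To agree with DFT on steps of this kind, the energy of the saddle point was lowered by three tenths of a kcal/mol. Zero-point energy is not part of the electronic energies, and a hydrogen moves in this step.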